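On the left of `CC(=O)[N-:1][N+:8](C)=[CH2:4].C[C:5]#[C:3]CO>>CC(=O)[N:1]1[N:8](C)[CH2:4][C:5](C)=[C:3]1CO`, an acetyl group sits on N1, the nitrogen with the formal negative charge, and a methyl group sits on its neighbour N8, the nitrogen with the formal positive charge. N8 is double-bonded to C4, a methylene end carrying two hydrogens. The partner is an alkyne with a methyl group on C5 and a hydroxymethyl group on C3, and neither of these two carbons bears a hydrogen. The step drawn here, read from left to right, is a 1,3-dipolar cycloaddition of an azomethine imine to an alkyne. Two bonds form, and I keep them straight by their substituents: C4-C5 joins the methylene end to the methyl-bearing alkyne carbon, and N1-C3 joins the acetyl-bearing nitrogen to the hydroxymethyl-bearing alkyne carbon. C4-N8 drops to a single bond. C5-C3, a triple bond on the left, is a double bond on the right. Neither nitrogen carries a formal charge in the product. The ring drawn there has five atoms: N1, N8, C4, C5 and C3. All barriers rest on electronic energies from B3LYP-D3(BJ)/def2-SVP; the geometries are those optimised in the gas phase, and a solvent model enters by single-point energies on them; every barrier is taken from the separated molecules. This step's barrier is 3.3 kcal/mol in a conductor-like polarizable continuum model of acetonitrile and 3.0 kcal/mol in the SMD (solvation model based on density) continuum model of acetonitrile; the shift with the change of model is -0.3 kcal/mol. With 207 steps of this class counted, eight of ten shifts lie from -1.3 kcal/mol to -0.3 kcal/mol, around a median of -0.7 kcal/mol; this step is one of the counted; it lies at the upper edge of that span. Turning to a further step of this class, to get the barrier in the SMD model of acetonitrile, take 0.7 kcal/mol off the one in the conductor-like model of acetonitrile, plus or minus 0.6 kcal/mol, the span's greatest distance from the median; such a margin leaves each model's own error aside; at 0.6 kcal/mol the margin is over half of the median's 0.7 kcal/mol: the rule says which way the barrier shifts rather than how far. On the present step 3.3 kcal/mol less 0.7 kcal/mol comes out at 2.6 kcal/mol, and the calculation in the SMD model of acetonitrile has 3.0 kcal/mol, so that 0.4 kcal/mol lies between the two, inside the margin; had nothing been taken off, only 0.3 kcal/mol would lie between the two: this step is served better without the rule. On the same geometries the more reliable ωB97M-V/def2-TZVP puts this step's gas-phase barrier 7.3 kcal/mol higher than B3LYP-D3(BJ)/def2-SVP does.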